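Question: for the cycloaddition `FC(F)(F)[C:6]([CH:3]=[CH2:8])=[CH2:7].CC(=O)/[CH:2]=[CH:4]/Cl>>CC(=O)[C@H:2]1[CH2:7][C:6](C(F)(F)F)=[CH:3][CH2:8][C@@H:4]1Cl`, how does the barrier of one and the same saddle point come out at five levels of theory?

At the saddle point the reacting atoms C8, C3, C6, C7, C2 and C4 form a ring of six atoms, in an endo arrangement with the diene s-cis. The diene is `[CH2:8]=[CH:3][C:6](=[CH2:7])C(F)(F)F`, which carries the trifluoromethyl group on C6. Its partner is `CC(=O)/[CH:2]=[CH:4]/Cl`, with the acetyl group on C2 and the chlorine on C4. Two new bonds close the ring: C8-C4 forms, and C7-C2 forms. Within the diene, C8-C3 drops to a single bond, and C6-C7 drops to a single bond. Between them, C3-C6 rises to a double bond. In the other partner, C4-C2 drops to a single bond. The product is `CC(=O)[C@H]1CC(C(F)(F)F)=CC[C@@H]1Cl`.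

The saddle point and the minima on both sides were optimised at B3LYP-D3(BJ)/def2-SVP in the gas phase; every other level enters as a single point on those geometries. As to the convention, energies are given in electronic energy at B3LYP-D3(BJ)/def2-SVP in the gas phase, unless something else is named, and a barrier is counted from the separated molecules.

What does each change of level do to the barrier, and what does the dispersion term contribute? The dispersion term comes first: at B3LYP-D3(BJ)/def2-SVP, in electronic energy, the D3(BJ) dispersion term lowers the barrier, counted from the separated molecules, by 11.9 kcal/mol. Next, the same functional and dispersion term are kept and the basis set is exchanged: in electronic energy in the gas phase, the change from B3LYP-D3(BJ)/def2-SVP to B3LYP-D3(BJ)/def2-TZVP//B3LYP-D3(BJ)/def2-SVP raises the barrier, counted from the separated molecules, by 4.8 kcal/mol. Then comes the level with the Minnesota functional: in electronic energy in the gas phase, the change from B3LYP-D3(BJ)/def2-SVP to M06-2X/6-311+G(d,p)//B3LYP-D3(BJ)/def2-SVP raises the barrier, counted from the separated molecules, by 4.1 kcal/mol. For the remaining level, in electronic energy in the gas phase, the change from B3LYP-D3(BJ)/def2-SVP to PBE0-D3(BJ)/def2-SVP//B3LYP-D3(BJ)/def2-SVP lowers the barrier, counted from the separated molecules, by 1.4 kcal/mol.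

How high, then, is the barrier at each level? The geometry's own level yields an 8.5 kcal/mol barrier in electronic energy above the separated molecules at B3LYP-D3(BJ)/def2-SVP in the gas phase. With the dispersion term left out, there is a 20.5 kcal/mol barrier in electronic energy above the separated molecules at B3LYP/def2-SVP//B3LYP-D3(BJ)/def2-SVP in the gas phase. The exchange of basis set leads to a 13.4 kcal/mol barrier in electronic energy above the separated molecules at B3LYP-D3(BJ)/def2-TZVP//B3LYP-D3(BJ)/def2-SVP in the gas phase. The fourth level shows a 12.6 kcal/mol barrier in electronic energy above the separated molecules at M06-2X/6-311+G(d,p)//B3LYP-D3(BJ)/def2-SVP in the gas phase. The fifth comes with a 7.2 kcal/mol barrier in electronic energy above the separated molecules at PBE0-D3(BJ)/def2-SVP//B3LYP-D3(BJ)/def2-SVP in the gas phase.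

What does the step release between the separate molecules and the product? The calculation finds a reaction energy in electronic energy between the separate, relaxed molecules of the two sides at B3LYP-D3(BJ)/def2-SVP in the gas phase that comes to -51.3 kcal/mol. Dispersion set aside, there is a reaction energy in electronic energy between the separate, relaxed molecules of the two sides at B3LYP/def2-SVP//B3LYP-D3(BJ)/def2-SVP in the gas phase that comes to -41.0 kcal/mol. The third level has a reaction energy in electronic energy between the separate, relaxed molecules of the two sides at B3LYP-D3(BJ)/def2-TZVP//B3LYP-D3(BJ)/def2-SVP in the gas phase that comes to -42.7 kcal/mol. The fourth level has a reaction energy in electronic energy between the separate, relaxed molecules of the two sides at M06-2X/6-311+G(d,p)//B3LYP-D3(BJ)/def2-SVP in the gas phase that comes to -52.9 kcal/mol. The fifth level ends the series with a reaction energy in electronic energy between the separate, relaxed molecules of the two sides at PBE0-D3(BJ)/def2-SVP//B3LYP-D3(BJ)/def2-SVP in the gas phase that comes to -61.3 kcal/mol.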